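The forecaster saw the structures, the bonds that change, the level, the medium and the question put to it. It saw no number of the calculation: no energy, no distance, no bond order. The step as drawn runs `FC(F)(F)/[C:5]([CH:2]=[CH2:7])=[CH:9]\COC/[CH:6]=[CH:1]/F>>FC(F)(F)[C:5]1=[CH:2][CH2:7][C@H:1](F)[C@H:6]2COC[C@@H:9]12`.

As drawn, from left to right, this step is an intramolecular Diels-Alder reaction.

Which atoms take part? A four-carbon chain runs from the methylene end C7 through C2 and C5 to C9, and the trifluoromethyl group stands on C5. The other reacting unit is the carbon-carbon double bond between C6 and C1, with its fluorine on C1. A chain of carbon, oxygen and carbon links C9 to C6. Two bonds form, C7-C1 and C9-C6. C2-C5 rises to a double bond, while C7-C2, C5-C9 and C1-C6 each drops to a single bond. The product holds a six-membered carbon ring fused to a five-membered ring that contains the oxygen.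

How high should the barrier be? The forecaster reasoned that the trifluoromethyl group would pull density out of the four-carbon chain. It judged that the lone fluorine would be a weak perturbation and would make the alkene a poor partner. It expected the short tether to force a poorly aligned approach across a long gap to C7. The forecaster concluded that the barrier would stand above that of a simple cycloaddition.

How long should each new bond be at the saddle point? The forecaster reasoned that the short chain would hold C9 and C6 close. It expected C9-C6 to form first and to be the shorter of the two. It expected C7-C1 to lag and to be only loosely developed.

And the look of the transition state? The forecaster concluded that it would be central because one bond would be fairly advanced while the other would have barely begun.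

Energy comes first. What follows is electronic energy at PBE0-D3(BJ)/def2-SVP on geometries from B3LYP-D3(BJ)/def2-SVP in the gas phase, with each barrier counted from the minimum at the reactant end of the path, wherever nothing else is named. Over the whole step the calculation has a reaction energy of -49.3 kcal/mol in electronic energy between the minima at the two ends of the path at PBE0-D3(BJ)/def2-SVP//B3LYP-D3(BJ)/def2-SVP in the gas phase. How much does a change of medium move the barrier? The barrier, counted from the reactant at its lowest located minimum, falls by 1.4 kcal/mol on the way from the gas phase into the SMD (solvation model based on density) continuum model of acetonitrile, at B3LYP-D3(BJ)/def2-SVP, in electronic energy. The barrier, counted from the reactant at its lowest located minimum, moves by 0.7 kcal/mol on the way from the gas phase into the SMD (solvation model based on density) continuum model of toluene, at B3LYP-D3(BJ)/def2-SVP, in electronic energy: the two values count as about the same. How high is the climb across the functionals? On the geometries optimised at B3LYP-D3(BJ)/def2-SVP, the saddle point's and those of the minima on both sides, the barrier in electronic energy above the minimum at the reactant end of the path in the gas phase comes to 21.1 kcal/mol at B3LYP-D3(BJ)/def2-SVP, 23.3 kcal/mol at B3LYP-D3(BJ)/def2-TZVP, 27.2 kcal/mol at ωB97X-D/6-311+G(d,p), 25.4 kcal/mol at ωB97X-D/def2-SVP and 18.9 kcal/mol at PBE0-D3(BJ)/def2-SVP. The blind forecast of 29.0 kcal/mol for the barrier in electronic energy above the minimum at the reactant end of the path at PBE0-D3(BJ)/def2-SVP//B3LYP-D3(BJ)/def2-SVP in the gas phase was 10.1 kcal/mol too high.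

What does the saddle point look like? The optimised structure has a single imaginary frequency of 490i cm-1. C7-C1 makes up 60% of the stretching of the two forming bonds in the imaginary mode. In this structure the calculation finds a C7-C1 distance of 2.29 Å at the transition state. The forecast of 2.48 Å for C7-C1 was 0.19 Å too long. For the other new bond it has a C9-C6 distance of 2.25 Å. The forecast of 2.15 Å for C9-C6 was 0.10 Å too short, which counts as a hit. C9-C6 at the transition state, 2.25 Å, is shorter than C7-C1, 2.29 Å. The finished bonds come to a C7-C1 distance of 1.53 Å at the product end of the path and a C9-C6 distance of 1.55 Å.

How far have the bonds come at the saddle point? The bond orders are of Wiberg's kind, in the IAO basis and the charges are IAO charges, at B3LYP-D3(BJ)/def2-SVP. Among the bonds of the reactant, the structure has a bond order of 1.55 for C7-C2 at the transition state and a bond order of 1.45 for C5-C9. Beside them stand a bond order of 1.50 for C1-C6 and a bond order of 1.33 for C2-C5. The two new bonds stand at a bond order of 0.32 for C7-C1 and a bond order of 0.32 for C9-C6. C7-C1 has made 32% of its change in bond order, and C9-C6 has made 33% of its change in bond order. At the transition state, C9-C6 and C7-C1 are about equally far along. Along the path C9-C6 and C7-C1 change together, and along the path the bonds change in one stage. The forecast that C9-C6 would form first, while C7-C1 had barely begun, does not hold. The two forming bonds have made 33% of their change in bond order on average at the transition state. The blind forecast that the transition state would be central does not hold: the transition state is early. On the same geometries the more reliable ωB97M-V/def2-TZVP gives this step a barrier of 26.4 kcal/mol and a reaction energy of -43.1 kcal/mol.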